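The forecaster could see the two structures and the bonds that change, along with the level and the medium, and it could see no number of the calculation. The step in question is `N#C/[CH:3]=[CH:7]\[CH:4]=[CH2:2].CCOC(=O)[C:9]#[CH:8]>>CCOC(=O)[C:9]1=[CH:8][C@@H:3](C#N)[CH:7]=[CH:4][CH2:2]1`.

The step drawn here, read from left to right, is a Diels-Alder reaction with an alkyne as the dienophile.

Turning an acyl group about its bond to the alkyne carbon can give more than one saddle point, and only one of them is given here, so its barrier is not shown to be the lowest; in a check of twelve reactions of ester and ketone alkynes (b3lyp-d3bj with def2-svp, three starts each, one group turned) two or three were found, the next about as high as the lowest on ten.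

Who brings which atoms? Partner A is `[CH2:2]=[CH:4]/[CH:7]=[CH:3]\C#N`, which bears C2, C3, C4 and C7, and partner B is `[CH:8]#[C:9]C(=O)OCC`, which bears C8 and C9. On the drawn structures, C2 is a methylene end, C3 carries the cyano group and C9 carries the ester group. Two bonds form, C2-C9 and C3-C8, and a six-membered ring closes. C4-C7 rises to a double bond. C2-C4 drops to a single bond, and so does C7-C3, while C9-C8 drops from a triple to a double bond.

How high should the barrier be, seen from the structures alone? The forecaster reasoned that both partners were electron-poor. It thought the polarisation between them would be weak. It expected the cyano group to slow the reaction. It argued that an alkyne should react less readily than an alkene, and it expected this to push the barrier upward. It guessed a figure for the barrier from these points.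

What should the two forming bonds look like? The forecaster expected them to differ in length. It reasoned that the cyano group on C3 would hold back that end of the ring closure. It expected C2-C9 to be more advanced, with the unsubstituted end meeting the ester-bearing carbon. It expected C3-C8 to be the longer of the two.

Where should the saddle point lie along the path? The forecaster judged the reaction strongly exothermic. It concluded that the transition state should be early.

Now the lengths. The optimised saddle point has a C2-C9 distance of 2.30 Å at the transition state. The forecast of 2.18 Å for C2-C9 is 0.12 Å shorter than the calculated value and counts as a hit. For the second forming bond the calculation has a C3-C8 distance of 2.28 Å. The forecast of 2.38 Å for C3-C8 is 0.10 Å longer than the calculated value and counts as a hit. Set side by side, C2-C9 at the transition state, 2.30 Å, and C3-C8, 2.28 Å, are about the same. The closed ring has a C2-C9 distance of 1.50 Å at the product end of the path and a C3-C8 distance of 1.51 Å.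

Bonding comes next. The bond orders are of Wiberg's kind, in the IAO basis, at B3LYP-D3(BJ)/def2-SVP. On that measure the saddle point has a bond order of 0.28 for C2-C9 at the transition state and a bond order of 0.30 for C3-C8. The carbon chain of partner A carries a bond order of 1.55 for C2-C4, a bond order of 1.37 for C4-C7 and a bond order of 1.46 for C7-C3. The alkyne of partner B stands at a bond order of 2.47 for C9-C8. C2-C9 has made 27% of its change in bond order, and C3-C8 has made 30% of its change in bond order. On average the two forming bonds stand at 28% of their change in bond order, with a synchronicity of 0.96 at the transition state. The path runs in one stage. As to the position of the saddle point on that path, the blind forecast that the transition state would be early holds: the transition state is early.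

Energy is the remaining question. Unless the sentence names something else, read every energy as enthalpy at B3LYP-D3(BJ)/def2-TZVP on geometries from B3LYP-D3(BJ)/def2-SVP in the gas phase and every barrier as measured from the separated molecules. Which pairing of frontier orbitals has the narrower gap? The gap from the HOMO of partner B to the LUMO of partner A at B3LYP-D3(BJ)/def2-SVP, 5.4 eV, is smaller than the gap from the HOMO of partner A to the LUMO of partner B at B3LYP-D3(BJ)/def2-SVP, 5.7 eV.

What does the whole step deliver? The calculation arrives at a reaction energy that comes to -54.6 kcal/mol in enthalpy between the separate, relaxed molecules of the two sides at B3LYP-D3(BJ)/def2-TZVP//B3LYP-D3(BJ)/def2-SVP in the gas phase.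

What does the climb cost each partner? The electronic distortion energy of partner A at B3LYP-D3(BJ)/def2-SVP in the gas phase, 18.2 kcal/mol, is larger than that of partner B, 10.9 kcal/mol. The 18.2 kcal/mol of electronic energy to distort partner A, the 10.9 kcal/mol of electronic energy to distort partner B and the electronic interaction energy of -12.1 kcal/mol between them add up to the barrier of 17.0 kcal/mol in electronic energy above the separated molecules at B3LYP-D3(BJ)/def2-SVP in the gas phase.

Does a surrounding medium shift the climb? Going from the gas phase to the SMD (solvation model based on density) continuum model of acetonitrile at B3LYP-D3(BJ)/def2-SVP, in electronic energy, moves the barrier, counted from the separated molecules, by 0.1 kcal/mol: the two values count as about the same. Going from the gas phase to the SMD (solvation model based on density) continuum model of toluene at B3LYP-D3(BJ)/def2-SVP, in electronic energy, moves the barrier, counted from the separated molecules, by 0.4 kcal/mol: the two values count as about the same.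

How does the height depend on the functional and the basis set? The barrier in enthalpy above the separated molecules in the gas phase, always with the saddle point and the minima on both sides as optimised at B3LYP-D3(BJ)/def2-SVP, comes to 17.4 kcal/mol at B3LYP-D3(BJ)/def2-SVP, 15.7 kcal/mol at PBE0-D3(BJ)/def2-SVP, 23.4 kcal/mol at ωB97X-D/6-311+G(d,p), 24.5 kcal/mol at ωB97X-D/def2-TZVP and 20.2 kcal/mol at B3LYP-D3(BJ)/def2-TZVP. The blind forecast of 24.0 kcal/mol for the barrier in enthalpy above the separated molecules at B3LYP-D3(BJ)/def2-TZVP//B3LYP-D3(BJ)/def2-SVP in the gas phase lies 3.8 kcal/mol over the calculated value.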